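Let us begin with what the forecaster could see, and what not. It had the two drawn molecules, the bonds that change, the level and the medium. It had no length, no bond order and no energy from the calculation. You are in the same position for the next few minutes, so look at the drawing with me: `C=CC[N+:7](=[CH2:1])[O-:3].FC(F)(F)[CH:9]=[CH2:6]>>C=CC[N:7]1[CH2:1][CH2:6][C@@H:9](C(F)(F)F)[O:3]1`.

Who is who? Partner A is `C=CC[N+:7](=[CH2:1])[O-:3]`, which bears C1, O3 and N7, and partner B is `[CH2:6]=[CH:9]C(F)(F)F`, which bears C6 and C9. In partner A the three labelled atoms stand in a row, C1 joined to N7 and N7 joined to O3, with a formal positive charge on nitrogen and a formal negative charge on oxygen. N7 also carries an allyl group, which is the same on both sides of the arrow. In partner B the labelled atoms are the two carbons of the double bond. C6 is a methylene end, and C9 bears the trifluoromethyl group. What has to happen? C1-C6 forms and O3-C9 forms, so a ring closes. The product `C=CCN1CC[C@@H](C(F)(F)F)O1` is a ring of five atoms as drawn, with nitrogen and oxygen side by side.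

Now the forecast. The forecaster reasoned that both new bonds would be made in one transition state. It reasoned that the approach of the two methylene ends to each other should be easy. The forecaster mistook the carbon end of partner A for its most nucleophilic site toward an alkene made electrophilic by the trifluoromethyl group; in a nitrone such as partner A, the nucleophilic end is the oxygen. The carbon-carbon contact was therefore expected to be the tighter one at the saddle point. For the oxygen end the forecaster argued that the group on C9 would stand in its way, and, from the same mistaken premise, that oxygen should contribute less to the leading orbital interaction. The carbon-oxygen contact was therefore expected to be clearly the wider of the two. On the height of the climb, the forecaster thought that such additions to plain alkenes would have a moderate barrier. It reasoned that the trifluoromethyl group should help through the acceptor orbital of the alkene, and that the endo arrangement would cost something in repulsion. Finally, the forecaster judged that the new bonds would still be stretched while the ring would already be taking shape, and it concluded that the transition state should be called central.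

That is all that the drawing yields. What does the optimised saddle point look like? Its reacting atoms form a ring of five atoms, endo, and the path has a single stage. Take the carbon-carbon contact, where the optimised structure has C1-C6 at 2.14 Å at the transition state. The forecast of 2.15 Å for C1-C6 is 0.01 Å longer than the calculated value and counts as a hit. And the other contact? There you find O3-C9 at 2.15 Å. For this distance, the forecast of 2.35 Å for O3-C9 is 0.20 Å longer than the calculated value.

Lengths are one way of looking at a bond, bond orders another. A word on the bookkeeping: the charges are IAO charges and the bond orders are of Wiberg's kind, in the IAO basis, at B3LYP-D3(BJ)/def2-SVP. How far have the new bonds come? By this count C1-C6 has covered 42% of the way to its product bond order at the transition state, and O3-C9 has covered 33% of the way to its product bond order. Over the pair, the two forming bonds have made 37% of their change in bond order on average. As to where the saddle point lies along the path, the blind forecast that the transition state would be central does not hold: this is an early transition state.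

You will want to know which way the electrons move. At the saddle point partner A has given up 0.07 e of charge at the transition state. The frontier orbitals can be set beside this: the gap from the HOMO of partner B to the LUMO of partner A at B3LYP-D3(BJ)/def2-SVP, 7.7 eV, is larger than the gap from the HOMO of partner A to the LUMO of partner B at B3LYP-D3(BJ)/def2-SVP, 5.2 eV.

The energy is left. A convention comes before any number: unless something else is named, an energy here is an enthalpy at M06-2X/def2-TZVP on geometries from B3LYP-D3(BJ)/def2-SVP in the gas phase, and a barrier is counted from the complex of the two partners. What does it cost to bend the two molecules, and what do they get back? In the calculation the 13.2 kcal/mol of electronic energy to distort partner A, the 9.7 kcal/mol of electronic energy to distort partner B and the electronic interaction energy of -19.7 kcal/mol between them add up to the barrier of 3.2 kcal/mol in electronic energy above the separated molecules at B3LYP-D3(BJ)/def2-SVP in the gas phase. And the end of the path? The ring closure comes with a -29.3 kcal/mol reaction energy in enthalpy between the minima at the two ends of the path at M06-2X/def2-TZVP//B3LYP-D3(BJ)/def2-SVP in the gas phase. How high is the climb itself? The saddle point stands at a barrier of 15.3 kcal/mol in enthalpy above the complex of the two partners at M06-2X/def2-TZVP//B3LYP-D3(BJ)/def2-SVP in the gas phase. Against that number, the blind forecast of 15.0 kcal/mol for the barrier in enthalpy above the complex of the two partners at M06-2X/def2-TZVP//B3LYP-D3(BJ)/def2-SVP in the gas phase lies 0.3 kcal/mol under the calculated value and counts as a hit.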